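In the reaction `CC(=O)N(C)[C:4]1=[CH:1][C@@H:7]2[CH2:10][CH2:3][C@H:6]1[C:5](C#N)=[C:8]2C#N>>CC(=O)N(C)[c:4]1[cH:1][cH:7][c:8](C#N)[c:5](C#N)[cH:6]1.[CH2:10]=[CH2:3]`, the bonds that have to be broken are C7-C10 and C6-C3, and the bond that has to be made is the double bond between C3 and C10, two atoms already joined by a single bond. The step drawn here, read from left to right, is a retro-Diels-Alder loss of an alkene from a bicyclooctadiene to an arene. The reactant `CC(=O)N(C)[C:4]1=[CH:1][C@@H:7]2[CH2:10][CH2:3][C@H:6]1[C:5](C#N)=[C:8]2C#N` has two bridgehead carbons, C6 and C7, each bearing one hydrogen, and three bridges of two carbons each run between them. One bridge is C3-C10, two methylene carbons joined by a single bond, with C3 attached to C6 and C10 attached to C7. Another bridge is the double bond C1-C4, with C1 attached to C7 and bearing a hydrogen, and C4 attached to C6 and bearing an amide nitrogen that also carries a methyl group and an acetyl group. The remaining bridge is the double bond C5-C8, with C5 attached to C6, C8 attached to C7, and a cyano group on each of the two carbons. Any two bridges close a six-membered ring with the bridgeheads, so the reactant holds three such rings. The ring that survives is the one without the methylene bridge: C1, C4, C6, C5, C8 and C7. In it, C7-C1, C7-C8, C4-C6 and C6-C5 gain double-bond character, while C1-C4 and C5-C8 give up the full double bonds drawn in the reactant. The product `CC(=O)N(C)[c:4]1[cH:1][cH:7][c:8](C#N)[c:5](C#N)[cH:6]1` has a new benzene ring made of these six carbons, with the amide nitrogen on C4, a cyano group on each of C5 and C8, and a hydrogen on each of C1, C6 and C7; C3 and C10 leave as ethene, `C=C`. Electronic energies in the gas phase, barriers from the reactant at its lowest located minimum; both levels on geometries from B3LYP-D3(BJ)/def2-SVP. At B3LYP-D3(BJ)/def2-SVP this step's barrier is 32.0 kcal/mol, at ωB97M-V/def2-TZVP 37.9 kcal/mol: a move by +5.9 kcal/mol. The 78 steps of its class computed alike show +6.8 kcal/mol in the median for that change, eight of ten between +6.0 kcal/mol and +8.0 kcal/mol: this step lies under the lower end of that span. What to allow for on a next step of this class computed alike: 1.2 kcal/mol around the barrier at B3LYP-D3(BJ)/def2-SVP with the class's median added, as in eight of ten or more of these steps. Tried on this step: 38.8 kcal/mol expected, 37.9 kcal/mol found at ωB97M-V/def2-TZVP: off by 0.9 kcal/mol, inside the allowance.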